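Notes to self on the cycloaddition of `[CH2:3]=[C:7](Cl)[CH:4]=[O:2]` with `[CH:8]1=[CH:9]OCCC1`. Start with the groups. In the first partner, C7 carries the chlorine and sits between the methylene end C3 and the aldehyde carbon C4, which bears O2. In the second, C9 is bonded to the ring oxygen of a six-membered ring and C8 is its neighbour across the double bond. Going to `Cl[C:7]1=[CH:4][O:2][C@@H:9]2OCCC[C@@H:8]2[CH2:3]1`, C3-C8 forms and O2-C9 forms. C7-C4 rises to a double bond, while C3-C7, C4-O2 and C8-C9 each drop to a single bond. The reacting atoms make a ring of six atoms at the transition state, and the approach is exo.

Before any numbers, the expectation from the structures alone. The forecaster reasoned that the chlorine and the carbonyl group make the four-atom component poor in electrons. It reasoned that the ring oxygen next to C9 makes the other double bond rich in electrons and polarised. That pairing should bring the barrier below that of an unactivated cycloaddition. For the reaction energy, the forecaster argued that closing a six-membered ring should release much energy, but that giving up a strong carbonyl double bond should give back somewhat less than in the all-carbon case.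

Convention for what comes next: barriers are counted from the separated molecules; unless something else is named they are given in electronic energy, in the gas phase, at ωB97M-V/def2-TZVP//B3LYP-D3(BJ)/def2-SVP. On that footing the calculation finds a 21.0 kcal/mol barrier in electronic energy above the separated molecules at ωB97M-V/def2-TZVP//B3LYP-D3(BJ)/def2-SVP in the gas phase. For the height of the saddle point, the blind forecast of 20.0 kcal/mol for the barrier in electronic energy above the separated molecules at ωB97M-V/def2-TZVP//B3LYP-D3(BJ)/def2-SVP in the gas phase was 1.0 kcal/mol too low, which counts as a hit. Across the whole step the same treatment yields a reaction energy of -35.0 kcal/mol in electronic energy between the separate, relaxed molecules of the two sides at ωB97M-V/def2-TZVP//B3LYP-D3(BJ)/def2-SVP in the gas phase. The blind forecast of -25.0 kcal/mol for the reaction energy in electronic energy between the separate, relaxed molecules of the two sides at ωB97M-V/def2-TZVP//B3LYP-D3(BJ)/def2-SVP in the gas phase was 10.0 kcal/mol too high.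

Now the starting point of the count. The two partners also form a complex, and from there the same saddle point stands as a 26.5 kcal/mol barrier in electronic energy above the complex of the two partners at ωB97M-V/def2-TZVP//B3LYP-D3(BJ)/def2-SVP in the gas phase. At the geometry's own level, counted from the complex of the two partners the barrier in electronic energy at B3LYP-D3(BJ)/def2-SVP in the gas phase is 8.3 kcal/mol higher than counted from the separated molecules. One caution: in a basis of this size each partner borrows the other's basis functions once the two are close, which lowers the complex and the transition state by a few kcal/mol against the separated molecules (basis-set superposition).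

Then the level of theory, geometries untouched: with the saddle point and the minima on both sides kept as optimised at B3LYP-D3(BJ)/def2-SVP, the barrier in electronic energy above the separated molecules in the gas phase comes to 14.4 kcal/mol at B3LYP-D3(BJ)/def2-SVP, 17.6 kcal/mol at M06-2X/6-31G(d), 20.8 kcal/mol at M06-2X/def2-TZVP, 20.4 kcal/mol at ωB97X-D/def2-TZVP and 21.0 kcal/mol at ωB97M-V/def2-TZVP. Taken one at a time against the geometry's own level, going from B3LYP-D3(BJ)/def2-SVP to M06-2X/6-31G(d)//B3LYP-D3(BJ)/def2-SVP, in electronic energy in the gas phase, raises the barrier, counted from the separated molecules, by 3.2 kcal/mol. With the triple-zeta basis, going from B3LYP-D3(BJ)/def2-SVP to M06-2X/def2-TZVP//B3LYP-D3(BJ)/def2-SVP, in electronic energy in the gas phase, raises the barrier, counted from the separated molecules, by 6.3 kcal/mol. Finally, going from B3LYP-D3(BJ)/def2-SVP to ωB97X-D/def2-TZVP//B3LYP-D3(BJ)/def2-SVP, in electronic energy in the gas phase, raises the barrier, counted from the separated molecules, by 6.0 kcal/mol.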